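Start with what the drawing puts on the reacting atoms. The reaction as drawn is `CC(C)[N:1]=[N+:3]=[N-:5].C[C:9](C)=[CH:4][N+](=O)[O-]>>CC(C)[N:1]1[N:3]=[N:5][C:9](C)(C)[C@H:4]1[N+](=O)[O-]`. N1 carries an isopropyl group and is joined to N3, which is joined to the terminal N5. On the other partner, C9 bears two methyl groups, and C4 bears a hydrogen and the nitro group. As drawn, from left to right, this step is a 1,3-dipolar cycloaddition of an azide to an alkene. What must change? N1-C4 forms and N5-C9 forms, so a five-membered ring closes in the product. C4-C9 drops to a single bond, and N1-N3 drops to a single bond.

How high should the barrier be if you have only the structures? The forecaster reasoned, mistakenly, that the nitro group made C4 the electrophilic carbon, which in this nitroalkene is the far carbon, C9. It reasoned, also mistakenly, that C9 was the nucleophilic end of the alkene, when C9 is the electron-poor end. The forecaster wrongly thought that N5 was the nucleophilic end of the azide and that N1 was its electrophilic end, when the substituted N1 is the nucleophilic end and the terminal N5 the electrophilic one. The forecaster judged the pairing of N5 with C9 to be mismatched, and it expected that to raise the barrier. It expected the two methyl groups on C9 to raise it further. The azide would also have to bend in the transition state, which should keep the barrier up.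

And the energy of the whole step? The forecaster reasoned that trading two pi bonds for two sigma bonds should release energy. It expected the weak nitrogen-nitrogen single bond of the ring to give some of that back. The two methyl groups should trim the gain further.

Now you can turn to the calculation. What follows is electronic energy at ωB97M-V/def2-TZVP on geometries from B3LYP-D3(BJ)/def2-SVP in the gas phase, with each barrier counted from the separated molecules, wherever nothing else is named. The saddle point gives a barrier of 19.8 kcal/mol at ωB97M-V/def2-TZVP//B3LYP-D3(BJ)/def2-SVP in the gas phase, in electronic energy, above the separated molecules. The blind forecast of 27.0 kcal/mol for the barrier in electronic energy above the separated molecules at ωB97M-V/def2-TZVP//B3LYP-D3(BJ)/def2-SVP in the gas phase came out 7.2 kcal/mol too high.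

What happens on the same geometries at other levels? The barrier in electronic energy above the separated molecules in the gas phase, always with the saddle point and the minima on both sides as optimised at B3LYP-D3(BJ)/def2-SVP, comes to 12.9 kcal/mol at B3LYP-D3(BJ)/def2-SVP, 12.6 kcal/mol at B3LYP-D3(BJ)/6-31G(d), 19.1 kcal/mol at ωB97X-D/6-311+G(d,p), 22.7 kcal/mol at ωB97X-D/def2-TZVP and 19.8 kcal/mol at ωB97M-V/def2-TZVP. How does each one compare with the level that made the geometries? Take them one at a time. With B3LYP-D3(BJ)/def2-SVP as the reference, B3LYP-D3(BJ)/6-31G(d)//B3LYP-D3(BJ)/def2-SVP moves the barrier, counted from the separated molecules, by no more than 0.3 kcal/mol, in electronic energy in the gas phase: the two values count as about the same. Here is the next one. With B3LYP-D3(BJ)/def2-SVP as the reference, ωB97X-D/6-311+G(d,p)//B3LYP-D3(BJ)/def2-SVP gives a barrier, counted from the separated molecules, that is 6.2 kcal/mol higher, in electronic energy in the gas phase. And the remaining one? With B3LYP-D3(BJ)/def2-SVP as the reference, ωB97X-D/def2-TZVP//B3LYP-D3(BJ)/def2-SVP gives a barrier, counted from the separated molecules, that is 9.8 kcal/mol higher, in electronic energy in the gas phase.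

Where does the step lead? The path ends with a -27.6 kcal/mol reaction energy at ωB97M-V/def2-TZVP//B3LYP-D3(BJ)/def2-SVP in the gas phase, in electronic energy, between the minima at the two ends of the path. The geometry's own level gives a -20.4 kcal/mol reaction energy at B3LYP-D3(BJ)/def2-SVP in the gas phase, in electronic energy, between the minima at the two ends of the path. The two sides show a -33.4 kcal/mol reaction energy at ωB97M-V/def2-TZVP//B3LYP-D3(BJ)/def2-SVP in the gas phase, in electronic energy, between the separate, relaxed molecules of the two sides. The blind forecast of -20.0 kcal/mol for the reaction energy in electronic energy between the separate, relaxed molecules of the two sides at ωB97M-V/def2-TZVP//B3LYP-D3(BJ)/def2-SVP in the gas phase came out 13.4 kcal/mol too high.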